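Note to self, the step as drawn: `C1CC1/[CH:7]=[CH:6]/[CH:5]=[CH2:3].COC(=O)C[CH:4]=[O:8]>>COC(=O)C[C@H:4]1[C@@H:7](C2CC2)[CH:6]=[CH:5][CH2:3][O:8]1`. C7 carries the cyclopropyl ring, C3 is a methylene end, and C6 and C5 sit between them in the four-carbon chain. In `COC(=O)C[CH:4]=[O:8]`, C4 is the aldehyde carbon with O8 on it, and a methylene next to C4 links it to the methyl ester group. As drawn, from left to right, this step is a hetero-Diels-Alder reaction of a diene with a heterodienophile.

Reading the bonds off the drawing: C7-C4 forms and C3-O8 forms, so a six-membered ring closes through O8, C4, C7, C6, C5 and C3 in `COC(=O)C[C@@H:4]1[O:8][CH2:3][CH:5]=[CH:6][C@@H:7]1C1CC1`, with the cyclopropyl ring on C7 and the ester side chain on C4. C6-C5 rises to a double bond, while C7-C6, C5-C3 and C4-O8 each drop to a single bond. At the saddle point the reacting atoms form a ring of six atoms, in the endo shape.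

What I want from this step: how high is the barrier, what is the reaction energy, and how far do both numbers differ from one level of theory to the next?

The saddle point and the minima on both sides were optimised at B3LYP-D3(BJ)/def2-SVP, and every other level in these notes is a single point on those geometries. The level is B3LYP-D3(BJ)/def2-SVP in the gas phase, the energies are given in electronic energy and a barrier is counted from the separated molecules, unless something else is named. Starting with the geometry's own level, the two molecules face a barrier that comes to 17.8 kcal/mol in electronic energy above the separated molecules at B3LYP-D3(BJ)/def2-SVP in the gas phase. Across the whole step the calculation finds a reaction energy that comes to -25.3 kcal/mol in electronic energy between the separate, relaxed molecules of the two sides at B3LYP-D3(BJ)/def2-SVP in the gas phase.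

Basis sets come next, with the functional kept. The first swap brings a barrier that comes to 17.1 kcal/mol in electronic energy above the separated molecules at B3LYP-D3(BJ)/6-31G(d)//B3LYP-D3(BJ)/def2-SVP in the gas phase. For the step as a whole, that swap has a reaction energy that comes to -24.9 kcal/mol in electronic energy between the separate, relaxed molecules of the two sides at B3LYP-D3(BJ)/6-31G(d)//B3LYP-D3(BJ)/def2-SVP in the gas phase. Going from B3LYP-D3(BJ)/def2-SVP to B3LYP-D3(BJ)/6-31G(d)//B3LYP-D3(BJ)/def2-SVP, in electronic energy in the gas phase, moves the barrier, counted from the separated molecules, by 0.7 kcal/mol: the two values count as about the same.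

The second swap of basis set gives a barrier that comes to 22.9 kcal/mol in electronic energy above the separated molecules at B3LYP-D3(BJ)/def2-TZVP//B3LYP-D3(BJ)/def2-SVP in the gas phase. Its counterpart for the whole step is a reaction energy that comes to -17.2 kcal/mol in electronic energy between the separate, relaxed molecules of the two sides at B3LYP-D3(BJ)/def2-TZVP//B3LYP-D3(BJ)/def2-SVP in the gas phase. Going from B3LYP-D3(BJ)/def2-SVP to B3LYP-D3(BJ)/def2-TZVP//B3LYP-D3(BJ)/def2-SVP, in electronic energy in the gas phase, raises the barrier, counted from the separated molecules, by 5.1 kcal/mol.

Now the basis set of the geometry's level stays and the functional changes. That change gives a barrier that comes to 15.9 kcal/mol in electronic energy above the separated molecules at PBE0-D3(BJ)/def2-SVP//B3LYP-D3(BJ)/def2-SVP in the gas phase. Over the whole step there is a reaction energy that comes to -33.5 kcal/mol in electronic energy between the separate, relaxed molecules of the two sides at PBE0-D3(BJ)/def2-SVP//B3LYP-D3(BJ)/def2-SVP in the gas phase. Going from B3LYP-D3(BJ)/def2-SVP to PBE0-D3(BJ)/def2-SVP//B3LYP-D3(BJ)/def2-SVP, in electronic energy in the gas phase, lowers the barrier, counted from the separated molecules, by 1.9 kcal/mol.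

One level remains, and it differs from the geometry's own in functional and basis set alike. Here the molecules face a barrier that comes to 25.2 kcal/mol in electronic energy above the separated molecules at ωB97X-D/def2-TZVP//B3LYP-D3(BJ)/def2-SVP in the gas phase. The whole step comes with a reaction energy that comes to -24.3 kcal/mol in electronic energy between the separate, relaxed molecules of the two sides at ωB97X-D/def2-TZVP//B3LYP-D3(BJ)/def2-SVP in the gas phase. Going from B3LYP-D3(BJ)/def2-SVP to ωB97X-D/def2-TZVP//B3LYP-D3(BJ)/def2-SVP, in electronic energy in the gas phase, raises the barrier, counted from the separated molecules, by 7.4 kcal/mol.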